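`O=[c:1]1[o:8][c:9](-c2ccc(Br)s2)[n:7][s:4]1`

C9 carries the bromothiophene ring and is bonded to O8 and N7, while C1 carries the exocyclic carbonyl oxygen and is bonded to O8 and S4. N7 and S4 are bonded to each other, so the ring runs C1, O8, C9, N7, S4. The ring of the reactant has five members. The reaction as drawn is `O=[c:1]1[o:8][c:9](-c2ccc(Br)s2)[n:7][s:4]1>>O=[C:1]=[O:8].Brc1ccc([C:9]#[N+:7][S-:4])s1`. The step drawn here, read from left to right, is a loss of carbon dioxide from a 1,3,4-oxathiazol-2-one to a nitrile sulfide. Two bonds break, C9-O8 and S4-C1. On the right of the arrow, C1 and O8 belong to carbon dioxide, and C9, N7 and S4 form a chain on the bromothiophene ring, with a formal positive charge on N7 and a formal negative charge on S4.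

From the structures one would expect the two breaking bonds to differ. S4-C1 should be long, soft and already weak in the reactant, and it should stretch first. The forecaster reasoned that C9-O8 would be the stronger bond and would give way later once growing nitrile character at C9 and N7 pushed O8 out. The forecaster expected a central transition state. Both bonds should break in one continuous motion with no pause, and the path should then run in one stage. The forecaster inferred its barrier from the heating that this ring loss would need.

Now to the calculation: energies are given in electronic energy at B3LYP-D3(BJ)/def2-SVP in the gas phase, unless something else is named, and a barrier is counted from the minimum at the reactant end of the path. The bond orders are of Wiberg's kind, in the IAO basis. The two bonds to watch on the climb are C9-O8 and S4-C1. 27% into the stretch of the path in which the bonds change, the electronic energy at B3LYP-D3(BJ)/def2-SVP in the gas phase stands at 26.4 kcal/mol above the minimum at the reactant end of the path; C9-O8 is 1.77 Å long (bond order 0.62), S4-C1 is 2.02 Å long (0.77).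

Where does the transition state lie? The transition state lies at 49% of the stretch of the path in which the bonds change. The blind forecast that the transition state would be central does not hold: judged by how far the bond changes have come at the transition state, 62% on average (under 40% early, over 60% late), the transition state is late; the per cent of the stretch says where it lies on the way, which is another measure.

How high is the top of the path? The calculation gives a 42.8 kcal/mol barrier in electronic energy above the minimum at the reactant end of the path at ωB97M-V/def2-TZVP//B3LYP-D3(BJ)/def2-SVP in the gas phase. Beside it stands a 34.4 kcal/mol barrier in electronic energy above the minimum at the reactant end of the path at B3LYP-D3(BJ)/def2-SVP in the gas phase. The blind forecast of 33.0 kcal/mol for the barrier in electronic energy above the minimum at the reactant end of the path at B3LYP-D3(BJ)/def2-SVP in the gas phase came out 1.4 kcal/mol too low, which counts as a hit.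

Do C9-O8 and S4-C1 change together or one after the other? The blind forecast that S4-C1 would change before C9-O8 along the path does not hold: along the path S4-C1 lags behind C9-O8. C9-O8 is half changed at 33% of the stretch of the path in which the bonds change, and S4-C1 is half changed at 49% of that stretch.

Past the top, the bonds to look at are C9-O8 and S4-C1. 76% into the stretch of the path in which the bonds change, the electronic energy at B3LYP-D3(BJ)/def2-SVP in the gas phase stands at 27.9 kcal/mol above the minimum at the reactant end of the path; C9-O8 is 2.29 Å long (bond order 0.07), S4-C1 is 2.47 Å long (0.24). At 76% of that stretch the path is not yet at its end: the energy there lies 19.9 kcal/mol above the minimum at the product end of the path. For the whole step there is a reaction energy of 8.0 kcal/mol in electronic energy between the minima at the two ends of the path at B3LYP-D3(BJ)/def2-SVP in the gas phase.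

Is there a pause anywhere along the path? The blind forecast that the path would run in one stage holds: the path runs in one stage. On the same geometries the more reliable ωB97M-V/def2-TZVP gives this step a reaction energy of +18.3 kcal/mol.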